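`C[N:2]=[N+:7]=[N-:8].CCC(=O)/[CH:3]=[CH:4]\C`

What does one group on C3 do to the barrier of this ring closure?

I begin with the drawn reaction of the propanoyl member: `C[N:2]=[N+:7]=[N-:8].CCC(=O)/[CH:3]=[CH:4]\C>>CCC(=O)[C@@H:3]1[N:8]=[N:7][N:2](C)[C@@H:4]1C`. I read it bond by bond. N2-C4 forms. N8-C3 forms. C4-C3 drops to a single bond, and N2-N7 drops to a single bond too. N2, N7, N8, C3 and C4 end up in one ring of five atoms, here `CCC(=O)[C@@H]1N=NN(C)[C@@H]1C`.

The isopropyl member is the same reaction with one swap: `C[N:2]=[N+:7]=[N-:8].CC(C)/[CH:3]=[CH:4]\C>>CC(C)[C@H:3]1[N:8]=[N:7][N:2](C)[C@H:4]1C`. The nitrogen partner, `CN=[N+]=[N-]`, stays as it is. C4 keeps its methyl group. Only the group on C3 differs, propanoyl in one member and isopropyl in the other. That group sits directly on an atom that takes on a new bond.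

I have two questions now. How high is each barrier? And at the transition state, how does each new bond stand, the one at C3 and the one at C4?

I fix my terms before any energy. Unless something else is named, barriers are counted from the separated molecules and given in electronic energy, in the gas phase, at ωB97M-V/def2-TZVP//B3LYP-D3(BJ)/def2-SVP.

Now the barrier. In the calculation, from the propanoyl member to the isopropyl member the barrier in electronic energy above the separated molecules at ωB97M-V/def2-TZVP//B3LYP-D3(BJ)/def2-SVP in the gas phase goes up by 5.3 kcal/mol, from 15.9 kcal/mol to 21.2 kcal/mol.

I move on to the transition states. By bond order is meant the Wiberg bond order in the IAO basis, at B3LYP-D3(BJ)/def2-SVP.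

I take the bond on the changed atom, N8-C3. N8-C3 has made 32% of its change in bond order at the transition state of the propanoyl member, and N8-C3 has made 37% of its change in bond order at the transition state of the isopropyl member.

Now I cross to the other new bond, N2-C4, on the carbon with the methyl group. Here the share of its change in bond order that N2-C4 has made at the transition state of the isopropyl member, 32%, is smaller than that at the transition state of the propanoyl member, 39%.

I step back and look at the two bonds as a pair. The two members are about the same in the mean share of their change in bond order that the two forming bonds have made and the synchronicity, all at the transition state.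

And the place on the path? The transition state is early in both members.

Where does each step end? The calculation has it that the reaction energy in electronic energy between the separate, relaxed molecules of the two sides at ωB97M-V/def2-TZVP//B3LYP-D3(BJ)/def2-SVP in the gas phase for the propanoyl member, -31.0 kcal/mol, is higher than that for the isopropyl member, -33.0 kcal/mol.

One check on the barriers remains. As computed, the barrier in electronic energy above the separated molecules at B3LYP-D3(BJ)/def2-SVP in the gas phase for the isopropyl member, 14.9 kcal/mol, is higher than that for the propanoyl member, 10.3 kcal/mol.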